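I start with the bonds in `C1CC1[C:4]#[N+:7][O-:9].COC(=O)[C:1]#[N:6]>>COC(=O)[c:1]1[o:9][n:7][c:4](C2CC2)[n:6]1`: C4-N6 has to form, and O9-C1 has to form. No bond breaks as drawn. C4-N7 and N6-C1 are triple bonds on the left, and both of those atom pairs stay bonded in the new ring. I walk around that ring on the right: C1, O9, N7, C4, N6, then back to C1. That makes five atoms. The ester group stays on C1. The three-membered carbon ring stays on C4.

As drawn, from left to right, this step is a 1,3-dipolar cycloaddition of a nitrile oxide to a cyano group.

At the saddle point the reacting atoms form a ring of five atoms. That saddle point and the minima on both sides were optimised at B3LYP-D3(BJ)/def2-SVP in the gas phase. Every other level here is a single point on those geometries. So I have three questions. How high is the barrier at the geometry's own level? What does each other level give for this one saddle point? And what happens to the reaction energy from level to level?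

I need a convention before any energy: unless something else is named, barriers are counted from the separated molecules and given in electronic energy, in the gas phase, at B3LYP-D3(BJ)/def2-SVP. The geometry's own level comes with a barrier that comes to 6.5 kcal/mol in electronic energy above the separated molecules at B3LYP-D3(BJ)/def2-SVP in the gas phase.

I take one change of level at a time. I keep the basis set to begin with, and the calculation has a barrier that comes to 11.6 kcal/mol in electronic energy above the separated molecules at B3LYP/def2-SVP//B3LYP-D3(BJ)/def2-SVP in the gas phase. Now I turn to the other basis set on the same geometries, and I find a barrier that comes to 9.0 kcal/mol in electronic energy above the separated molecules at B3LYP-D3(BJ)/def2-TZVP//B3LYP-D3(BJ)/def2-SVP in the gas phase. Then I change the functional on that basis set and arrive at a barrier that comes to 8.0 kcal/mol in electronic energy above the separated molecules at PBE0-D3(BJ)/def2-TZVP//B3LYP-D3(BJ)/def2-SVP in the gas phase.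

Now for the far end of the path, the product against the two starting molecules. I go through the levels in the same order. The geometry's own level carries a -59.5 kcal/mol reaction energy in electronic energy between the separate, relaxed molecules of the two sides at B3LYP-D3(BJ)/def2-SVP in the gas phase. With the basis set kept, the step shows a -55.0 kcal/mol reaction energy in electronic energy between the separate, relaxed molecules of the two sides at B3LYP/def2-SVP//B3LYP-D3(BJ)/def2-SVP in the gas phase. The other basis set brings a -53.8 kcal/mol reaction energy in electronic energy between the separate, relaxed molecules of the two sides at B3LYP-D3(BJ)/def2-TZVP//B3LYP-D3(BJ)/def2-SVP in the gas phase. The last level comes with a -64.3 kcal/mol reaction energy in electronic energy between the separate, relaxed molecules of the two sides at PBE0-D3(BJ)/def2-TZVP//B3LYP-D3(BJ)/def2-SVP in the gas phase.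

Back to the barrier, and I set each level against the geometry's own. I begin again with the basis set kept: going from B3LYP-D3(BJ)/def2-SVP to B3LYP/def2-SVP//B3LYP-D3(BJ)/def2-SVP, in electronic energy in the gas phase, raises the barrier, counted from the separated molecules, by 5.1 kcal/mol. Next the other basis set: going from B3LYP-D3(BJ)/def2-SVP to B3LYP-D3(BJ)/def2-TZVP//B3LYP-D3(BJ)/def2-SVP, in electronic energy in the gas phase, raises the barrier, counted from the separated molecules, by 2.5 kcal/mol. And the last level: going from B3LYP-D3(BJ)/def2-SVP to PBE0-D3(BJ)/def2-TZVP//B3LYP-D3(BJ)/def2-SVP, in electronic energy in the gas phase, raises the barrier, counted from the separated molecules, by 1.5 kcal/mol.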